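`Brc1ccc([C@H:1]2[CH2:8][CH:9]=[N:3]2)cc1`

C1 carries a bromophenyl ring and one hydrogen, C8 is a methylene with two hydrogens, and C9 bears one hydrogen and a double bond to N3: that is the left side of `Brc1ccc([C@H:1]2[CH2:8][CH:9]=[N:3]2)cc1>>Brc1ccc(/[CH:1]=[N:3]/[CH:9]=[CH2:8])cc1`. N3 carries no hydrogen and links C9 back to C1. The reactant's ring has four atoms, and the bromophenyl group stays outside it. On the right, the same aryl group stands on C1, now part of an open chain running C1, N3, C9, C8.

As drawn, from left to right, this step is a four-electron ring opening of a 1-azetine.

Reading the two sides against each other, C1-C8 breaks. N3-C1 rises to a double bond, C8-C9 rises to a double bond, and C9-N3 drops to a single bond.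

Note for later: one saddle point, several numbers. Three things stay open. How high is the saddle point above the reactant? What happens to that height as the kind of energy changes? And where does the step end relative to the reactant?

Start with the convention. Unless something else is named, an energy here is an electronic energy at ωB97M-V/def2-TZVP on geometries from B3LYP-D3(BJ)/def2-SVP in the gas phase, and a barrier is counted from the reactant at its lowest located minimum. The calculation gives the plain starting value as a barrier of 29.9 kcal/mol in electronic energy above the reactant at its lowest located minimum at ωB97M-V/def2-TZVP//B3LYP-D3(BJ)/def2-SVP in the gas phase. Everything below belongs to the same saddle point and the same reactant minimum.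

Zero-point energy is the next entry on my list, giving a barrier of 28.4 kcal/mol in electronic energy with zero-point energy above the reactant at its lowest located minimum at ωB97M-V/def2-TZVP//B3LYP-D3(BJ)/def2-SVP in the gas phase. As a shift, going from electronic energy to electronic energy with zero-point energy at B3LYP-D3(BJ)/def2-SVP in the gas phase lowers the barrier, counted from the reactant at its lowest located minimum, by 1.5 kcal/mol. Enthalpy comes next, with a barrier of 28.3 kcal/mol in enthalpy above the reactant at its lowest located minimum at ωB97M-V/def2-TZVP//B3LYP-D3(BJ)/def2-SVP in the gas phase. Counted as a shift, going from electronic energy to enthalpy at B3LYP-D3(BJ)/def2-SVP in the gas phase lowers the barrier, counted from the reactant at its lowest located minimum, by 1.6 kcal/mol. Now free energy, where the calculation has a barrier of 28.8 kcal/mol in free energy (harmonic, 1 atm) above the reactant at its lowest located minimum at ωB97M-V/def2-TZVP//B3LYP-D3(BJ)/def2-SVP in the gas phase. Low modes are the next setting inside the free energy, and the treatment after Grimme yields a barrier of 28.5 kcal/mol in free energy (low modes after Grimme, 1 atm) above the reactant at its lowest located minimum at ωB97M-V/def2-TZVP//B3LYP-D3(BJ)/def2-SVP in the gas phase. For my own bookkeeping, going from electronic energy to free energy (low modes after Grimme, 1 atm) at B3LYP-D3(BJ)/def2-SVP in the gas phase lowers the barrier, counted from the reactant at its lowest located minimum, by 1.4 kcal/mol.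

The final item on the list is the standard state. A standard state is the reference concentration at which each dissolved species is taken when its free energy is quoted. For the harmonic free energy, the molar choice brings a barrier of 28.8 kcal/mol in free energy (harmonic, 1 M) above the reactant at its lowest located minimum at ωB97M-V/def2-TZVP//B3LYP-D3(BJ)/def2-SVP in the gas phase. With the low modes after Grimme, the same choice brings a barrier of 28.5 kcal/mol in free energy (low modes after Grimme, 1 M) above the reactant at its lowest located minimum at ωB97M-V/def2-TZVP//B3LYP-D3(BJ)/def2-SVP in the gas phase.

That leaves the end of the step. The step has a reaction energy in electronic energy between the minima at the two ends of the path at ωB97M-V/def2-TZVP//B3LYP-D3(BJ)/def2-SVP in the gas phase that comes to -7.6 kcal/mol. The calculation also has a reaction energy in electronic energy between the minima at the two ends of the path at B3LYP-D3(BJ)/def2-SVP in the gas phase that comes to -13.5 kcal/mol.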